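`COC(=O)C[C@:4]12O[C@H:2]([CH:8]=[CH:6]1)[C:3](C(F)(F)F)=[C:5]2C(F)(F)F`

Here are the two bonds you have to break, C4-C6 and C2-C8, in this reaction: `COC(=O)C[C@:4]12O[C@H:2]([CH:8]=[CH:6]1)[C:3](C(F)(F)F)=[C:5]2C(F)(F)F>>COC(=O)C[c:4]1o[cH:2][c:3](C(F)(F)F)[c:5]1C(F)(F)F.[CH:6]#[CH:8]`. The step drawn here, read from left to right, is a retro-Diels-Alder loss of an alkyne from a 7-oxanorbornadiene to a furan. And what has to be made? Between atoms that start out unconnected, nothing: every other change on this step is a change of bond order along links that are already there.

So what do you have at the start? The reactant is a bicycle with two bridgehead carbons, C4 and C2. Three bridges join them: the ring oxygen, the pair C6 and C8 with a double bond drawn between them, and the pair C5 and C3, also with a double bond drawn between them. Leave the oxygen out and you can trace a six-membered ring through C4, C6, C8, C2, C3 and C5.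

What sits on these atoms? C4 bears a methylene group that carries the ester group, and C2 bears one hydrogen. C5 and C3 each bear a trifluoromethyl group. C6 and C8 each bear one hydrogen and nothing else.

Where do the electrons of the two broken bonds end up in the drawing? C4-C5 rises to a double bond, C3-C2 rises to a double bond, C5-C3 drops to a single bond, and C8-C6 rises to a triple bond. Two molecules come out. One is a five-membered ring closed by the oxygen, which keeps both of its bonds, and this ring now has two double bonds. The other is acetylene, made of C6 and C8 with their hydrogens.

The geometries come from B3LYP-D3(BJ)/def2-SVP; the barriers, electronic energies in the gas phase, count from the reactant at its lowest located minimum. 36.2 kcal/mol at B3LYP-D3(BJ)/def2-SVP, 40.9 kcal/mol at ωB97M-V/def2-TZVP: this step's barrier moves by +4.7 kcal/mol between the two. Eight of ten of the 153 steps of its class computed alike show a move between +3.9 kcal/mol and +7.1 kcal/mol, with a median of +5.4 kcal/mol: this step lies inside that span. For a next step of this class computed alike: add the class's median to the barrier at B3LYP-D3(BJ)/def2-SVP and allow for 1.7 kcal/mol: so near the sum came to the barrier at ωB97M-V/def2-TZVP in eight of ten or more of these steps. For this step the sum is 41.6 kcal/mol and the barrier at ωB97M-V/def2-TZVP 40.9 kcal/mol: 0.7 kcal/mol apart, within the allowance.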